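How does the barrier of this cycloaddition differ between an alkene bearing a 2-thienyl group and one bearing a 4-methylphenyl group?

The 2-thienyl member is drawn as `O=c1o[cH:7][cH:6][cH:4][cH:8]1.c1csc([CH:9]=[CH2:5])c1>>O=C1O[C@@H:7]2[CH:6]=[CH:4][C@H:8]1[C@@H:9](c1cccs1)[CH2:5]2`, and the 4-methylphenyl member as `O=c1o[cH:7][cH:6][cH:4][cH:8]1.Cc1ccc([CH:9]=[CH2:5])cc1>>Cc1ccc([C@H:9]2[C@@H:8]3C(=O)O[C@@H:7]([CH:6]=[CH:4]3)[CH2:5]2)cc1`. Both start from the same ring partner, `O=c1[cH:8][cH:4][cH:6][cH:7]o1`, in which C8 stands next to the carbonyl carbon and C7 next to the ring oxygen. On the alkene, C9 carries the aromatic ring and C5 is a methylene end. Two bonds form, C8-C9 and C7-C5. The varied group therefore sits directly on an atom that gains a bond, and the rest of the two reactions is alike. The 2-thienyl group is a five-membered ring joined to the alkene through the carbon next to sulfur. The 4-methylphenyl group is a six-membered ring with its methyl group opposite the point of attachment.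

From the structures one would expect the alkene to donate into the ring partner, with partial charge at C9 that the aromatic ring would have to stabilise. The forecaster reasoned that a 2-thienyl ring would donate into that carbon more strongly than a methyl-bearing benzene ring. The forecaster expected the 2-thienyl member to have the lower barrier and guessed a size for the gap.

The level is ωB97M-V/def2-TZVP//B3LYP-D3(BJ)/def2-SVP in the gas phase and the energies are given in electronic energy, unless something else is named; a barrier is counted from the separated molecules. On the order of the two members, the blind forecast that the 2-thienyl member would have the lower barrier does not hold: the barrier in electronic energy above the separated molecules at ωB97M-V/def2-TZVP//B3LYP-D3(BJ)/def2-SVP in the gas phase for the 4-methylphenyl member, 18.0 kcal/mol, is lower than that for the 2-thienyl member, 19.2 kcal/mol. The barrier in electronic energy above the separated molecules at ωB97M-V/def2-TZVP//B3LYP-D3(BJ)/def2-SVP in the gas phase of the 2-thienyl member lies 1.2 kcal/mol above that of the 4-methylphenyl member. For the size of the gap, the blind forecast of 1.5 kcal/mol for the gap by which the 2-thienyl member would lie below the other, both barriers taken in electronic energy above the separated molecules at ωB97M-V/def2-TZVP//B3LYP-D3(BJ)/def2-SVP in the gas phase, came out 2.7 kcal/mol too large.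

Now the transition states. Charges are IAO charges and bond orders are Wiberg bond orders in the IAO basis, at B3LYP-D3(BJ)/def2-SVP. The varied ring stands on C9, and the bonds to look at next are C8-C9, then C7-C5. At the transition state of the 2-thienyl member, C7-C5 is further along than C8-C9, and at the transition state of the 4-methylphenyl member, C7-C5 is further along than C8-C9. The transition state is early in both members. Across the two bonds and the four atoms that form them, the two members are about the same in the share of its change in bond order that C8-C9 has made, the share of its change in bond order that C7-C5 has made, the charge on C8, the charge on C7, the charge on C9 and the charge on C5, all at the transition state.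

The step ends in the bridged lactones `O=C1O[C@@H]2C=C[C@H]1[C@@H](c1cccs1)C2` and `Cc1ccc([C@@H]2C[C@@H]3C=C[C@H]2C(=O)O3)cc1`. For this end of the path, the reaction energy in electronic energy between the separate, relaxed molecules of the two sides at ωB97M-V/def2-TZVP//B3LYP-D3(BJ)/def2-SVP in the gas phase for the 4-methylphenyl member, -29.1 kcal/mol, and that for the 2-thienyl member, -28.6 kcal/mol, are about the same. A second pair of barriers completes the answer: the barrier in electronic energy above the separated molecules at B3LYP-D3(BJ)/def2-SVP in the gas phase for the 4-methylphenyl member, 13.3 kcal/mol, and that for the 2-thienyl member, 13.1 kcal/mol, are about the same.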